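`C[CH:5]([NH2:2])[CH:1](O)[N:9]=O`

Four atoms carry the whole change in this step: C1, C5, N2 and N9, and at the saddle point the reacting atoms form a ring of four atoms. The reactant `C[CH:5]([NH2:2])[CH:1](O)[N:9]=O` has the amino nitrogen N2 on C5 and the nitroso nitrogen N9 on the neighbouring carbon C1, which also bears the hydroxyl group. The two nitrogen atoms thus sit on adjacent carbons, joined to each other only through the carbon chain. In the products, `C/[CH:5]=[CH:1]/O` and `O=[N:9][NH2:2]`, they are joined directly. Read as bonds, N2-N9 forms, C1-N9 breaks and C5-N2 breaks, while C1-C5 rises to a double bond. The carbon skeleton leaves as an enol, the two nitrogen atoms leave as one small molecule, and no other atom of the reactant changes its partners.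

The saddle point of this step and the minima on both sides of it were optimised at B3LYP-D3(BJ)/def2-SVP; every other level discussed below is a single point on those same structures. Two questions are open for a case of this kind. How high is the barrier for exchanging two carbon-nitrogen bonds for one nitrogen-nitrogen bond within so small a ring? And by how much does the answer differ from one level to another? A convention comes ahead of any energy: the level is B3LYP-D3(BJ)/def2-SVP in the gas phase and the energies are given in electronic energy, unless something else is named; a barrier is counted from the minimum at the reactant end of the path.

The barriers can be set side by side, taking the geometry's own level at the head of the series and then the other three by name: on the geometries optimised at B3LYP-D3(BJ)/def2-SVP, the saddle point's and those of the minima on both sides, the barrier in electronic energy above the minimum at the reactant end of the path in the gas phase comes to 60.3 kcal/mol at B3LYP-D3(BJ)/def2-SVP, 60.7 kcal/mol at B3LYP/def2-SVP, 72.1 kcal/mol at M06-2X/def2-TZVP and 70.6 kcal/mol at ωB97M-V/def2-TZVP.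

The reaction energies belong to a separate question, namely where the product pair lies relative to the reactant. The geometry's own level yields a 3.2 kcal/mol reaction energy in electronic energy between the minima at the two ends of the path at B3LYP-D3(BJ)/def2-SVP in the gas phase. Leaving out the dispersion term, one obtains a 0.6 kcal/mol reaction energy in electronic energy between the minima at the two ends of the path at B3LYP/def2-SVP//B3LYP-D3(BJ)/def2-SVP in the gas phase. The third level in the series returns a 10.6 kcal/mol reaction energy in electronic energy between the minima at the two ends of the path at M06-2X/def2-TZVP//B3LYP-D3(BJ)/def2-SVP in the gas phase. The fourth has a 9.8 kcal/mol reaction energy in electronic energy between the minima at the two ends of the path at ωB97M-V/def2-TZVP//B3LYP-D3(BJ)/def2-SVP in the gas phase.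

What remains is the shift of the barrier against the geometry's own level, in the same order. For the dispersion term alone, at B3LYP-D3(BJ)/def2-SVP, in electronic energy, the D3(BJ) dispersion term moves the barrier, counted from the minimum at the reactant end of the path, by 0.4 kcal/mol, which counts as about the same. For the third level, in electronic energy in the gas phase, the change from B3LYP-D3(BJ)/def2-SVP to M06-2X/def2-TZVP//B3LYP-D3(BJ)/def2-SVP raises the barrier, counted from the minimum at the reactant end of the path, by 11.8 kcal/mol. For the fourth, in electronic energy in the gas phase, the change from B3LYP-D3(BJ)/def2-SVP to ωB97M-V/def2-TZVP//B3LYP-D3(BJ)/def2-SVP raises the barrier, counted from the minimum at the reactant end of the path, by 10.3 kcal/mol.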